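The bond to be made in `C[C:6]#[N+:5][N-:4][C:1](C(F)(F)F)=[O:3]>>C[c:6]1[n:5][n:4][c:1](C(F)(F)F)[o:3]1` is C6-O3, and every pair of atoms bonded in the reactant stays bonded. The step drawn here, read from left to right, is a ring closure of an N-acyl nitrile imine to a 1,3,4-oxadiazole. The labels give the chain of the reactant `C[C:6]#[N+:5][N-:4][C:1](=[O:3])C(F)(F)F` in order: O3 is double-bonded to C1, C1 is joined to N4, N4 to N5, and N5 is triple-bonded to C6. C1 carries the trifluoromethyl group and C6 carries the methyl group. N5 bears the formal positive charge and N4 the formal negative charge. The two ends of this chain are O3 and C6, so a link between them closes a ring. The product `C[c:6]1[n:5][n:4][c:1](C(F)(F)F)[o:3]1` has a five-membered ring with one oxygen atom, two nitrogen atoms and two carbon atoms, and it is drawn uncharged. In a drawing of that ring with alternating bonds, C1-O3 drops to a single bond, N4-C1 rises to a double bond, and C6-N5 goes from a triple to a double bond. In the ring, O3 is bonded to both C1 and C6, and N4 and N5 stay bonded to each other. Open at this stage are the height of the barrier, the place of the transition state and the progress of the new bond along the path.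

Two conventions hold for all that comes next. Unless something else is named, an energy here is an electronic energy at B3LYP-D3(BJ)/def2-SVP in the gas phase, and a barrier is counted from the minimum at the reactant end of the path. The charges are IAO charges and the bond orders are of Wiberg's kind, in the IAO basis.

The atoms to watch on the path are C6 and O3, the two chain ends. 2% into the stretch of the path in which the bonds change, the electronic energy at B3LYP-D3(BJ)/def2-SVP in the gas phase stands at 6.8 kcal/mol above the minimum at the reactant end of the path; C6-O3 is 2.56 Å long (bond order 0.11). How high is the barrier? The climb comes out as a 7.9 kcal/mol barrier in electronic energy above the minimum at the reactant end of the path at B3LYP-D3(BJ)/def2-SVP in the gas phase, and beside it stands a 5.6 kcal/mol barrier in electronic energy above the minimum at the reactant end of the path at ωB97M-V/def2-TZVP//B3LYP-D3(BJ)/def2-SVP in the gas phase. Where does the transition state lie? The transition state lies at 28% of the stretch of the path in which the bonds change. Judged by how far the bond changes have come, the transition state is early. The path has a single stage. At what point of the stretch is the new bond between C6 and O3 half changed? C6-O3 is half changed at 62% of the stretch of the path in which the bonds change. The pair to look at next is again C6 and O3. 75% into the stretch of the path in which the bonds change, the electronic energy at B3LYP-D3(BJ)/def2-SVP in the gas phase stands at 5.0 kcal/mol below the minimum at the reactant end of the path; C6-O3 is 1.73 Å long (bond order 0.74). The point at 75% of that stretch is not the path's end: its energy stands 23.3 kcal/mol above the minimum at the product end of the path. For the whole step the calculation finds a reaction energy of -28.3 kcal/mol in electronic energy between the minima at the two ends of the path at B3LYP-D3(BJ)/def2-SVP in the gas phase. This step's reaction energy is better taken from ωB97M-V/def2-TZVP, which on the same geometries gives -36.6 kcal/mol.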